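Which bonds have to be made, and which broken, when you read `[CH:4]#[N+:5][CH2-:3].CO/[CH:9]=[CH:2]/C=O>>CO[C@H:9]1[CH:4]=[N:5][CH2:3][C@@H:2]1C=O` from left to right? As drawn, from left to right, this step is a 1,3-dipolar cycloaddition of a nitrile ylide to an alkene.

Take the left-hand molecule, `[CH:4]#[N+:5][CH2-:3]`, and read it from end to end. You have a chain of three heavy atoms. C4 carries one hydrogen and is joined by a triple bond to N5, which bears the formal positive charge. N5 is joined by a single bond to C3, a methylene end that bears the formal negative charge. Nothing else sits on this chain. Its two ends are C4 and C3.

Now the partner, `CO/[CH:9]=[CH:2]/C=O`. What sits at its double bond? C9 carries a hydrogen and a methoxy group, C2 carries a hydrogen and an aldehyde group, and the two groups are drawn trans across the double bond.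

Which atom goes to which? The labels tell you: C4 bonds to C9, and C3 bonds to C2. C4-C9 forms and C3-C2 forms, and those are the two new bonds. And what breaks? Look for a pair of atoms that is bonded on the left and apart on the right: you find none. C9-C2 drops to a single bond, and the triple bond drawn between C4 and N5 becomes a double bond.

What do you get? You get `CO[C@H:9]1[CH:4]=[N:5][CH2:3][C@@H:2]1C=O`, with a new five-membered ring made of C9, C4, N5, C3 and C2. The drawing shows no formal charge on N5 or C3 any more, and C9 and C2 are now stereocentres, with the methoxy group on C9 and the aldehyde group on C2.

B3LYP-D3(BJ)/def2-SVP, gas phase, for energies, geometries and harmonic frequencies alike; in this class two molecules meet at the saddle point, and both barriers count from the separated molecules. Added here is the change in zero-point energy, the energy that a molecule's vibrations keep even at absolute zero. In electronic energy 5.3 kcal/mol, with zero-point energy 6.4 kcal/mol: this reaction's correction comes to +1.1 kcal/mol. 104 reactions of the class are counted: their median correction is +1.4 kcal/mol, and four of five run from +1.0 kcal/mol to +1.6 kcal/mol. Adding 1.4 kcal/mol to the electronic barrier of each of these reactions gave the one with zero-point energy to within 0.4 kcal/mol in at least four cases in five: the margin to keep. Here: 5.3 kcal/mol plus 1.4 kcal/mol makes 6.7 kcal/mol, against 6.4 kcal/mol computed: 0.3 kcal/mol apart, inside the margin.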